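`[F:5][C:1][F:6].CC(C)(c1cccc([N+](=O)[O-])c1)[C:2]#[CH:4]`

How high does the barrier stand when `[F:5][C:1][F:6]` adds across a terminal triple bond, and how much of that height depends on a benzene ring that lies outside the reacting atoms?

All six members of this series share one reaction. The carbon of the carbene, C1, bears two fluorine atoms, F5 and F6, and nothing else. The partner is a terminal alkyne: C4 carries a hydrogen atom, and C2 carries a saturated carbon with two methyl groups and a benzene ring. The reaction of the 3-nitrophenyl member, `[F:5][C:1][F:6].CC(C)(c1cccc([N+](=O)[O-])c1)[C:2]#[CH:4]>>CC(C)(c1cccc([N+](=O)[O-])c1)[C:2]1=[CH:4][C@@:1]1([F:5])[F:6]`, serves as the model for the rest. Two bonds form, C1-C4 and C1-C2, in the same step. No bond breaks as drawn. C4-C2 is drawn as a triple bond in the alkyne and as a double bond in the product. The drawn product holds a three-membered ring with one double bond in it. F5 and F6 stay on C1, C4 keeps its hydrogen atom, and the saturated carbon stays on C2.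

The members differ in the benzene ring alone. The saturated carbon stands between that ring and C2. Every ring substituent is therefore separated from the reacting atoms by the ring and by that carbon. The members fall into groups by the place of the substituent. Three carry a single group on the ring carbon opposite the point of attachment: the 4-methoxyphenyl member `C#CC(C)(C)c1ccc(OC)cc1`, the 4-chlorophenyl member `C#CC(C)(C)c1ccc(Cl)cc1` and the 4-(trifluoromethyl)phenyl member `C#CC(C)(C)c1ccc(C(F)(F)F)cc1`. In these three, the group meets the ring through oxygen, chlorine and carbon in turn. The 3-nitrophenyl member `C#CC(C)(C)c1cccc([N+](=O)[O-])c1` also has a single group, on a ring carbon separated from the point of attachment by one other ring carbon. Its nitrogen bears a formal positive charge, and one of its two oxygen atoms bears a formal negative charge. The 2-methoxyphenyl member `C#CC(C)(C)c1ccccc1OC` has its oxygen on a ring carbon directly next to the point of attachment. The pentafluorophenyl member `C#CC(C)(C)c1c(F)c(F)c(F)c(F)c1F` has no ring hydrogen: fluorine stands on each of the five ring carbons other than the point of attachment. Two rings thus have a substituent next to the point of attachment, one with a methoxy group and one with a fluorine atom on either side. The two methoxy members differ in nothing but the place of that group.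

What barrier belongs to each of these rings? What follows is electronic energy at ωB97M-V/def2-TZVP on geometries from B3LYP-D3(BJ)/def2-SVP in the gas phase wherever nothing else is named, with each barrier counted from the separated molecules. Take the nitro group and the trifluoromethyl group as the opening pair: the barrier in electronic energy above the separated molecules at ωB97M-V/def2-TZVP//B3LYP-D3(BJ)/def2-SVP in the gas phase for the 3-nitrophenyl member, 10.9 kcal/mol, and that for the 4-(trifluoromethyl)phenyl member, 11.4 kcal/mol, are about the same. The rings with a methoxy group and a chlorine atom opposite the point of attachment make the next pair: the barrier in electronic energy above the separated molecules at ωB97M-V/def2-TZVP//B3LYP-D3(BJ)/def2-SVP in the gas phase for the 4-methoxyphenyl member, 12.3 kcal/mol, and that for the 4-chlorophenyl member, 12.2 kcal/mol, are about the same. The two rings with a substituent next to the point of attachment remain: the barrier in electronic energy above the separated molecules at ωB97M-V/def2-TZVP//B3LYP-D3(BJ)/def2-SVP in the gas phase for the pentafluorophenyl member, 10.2 kcal/mol, and that for the 2-methoxyphenyl member, 10.8 kcal/mol, are about the same. Across the six members the calculation gives a range of 2.1 kcal/mol between the lowest and the highest value of the barrier in electronic energy above the separated molecules at ωB97M-V/def2-TZVP//B3LYP-D3(BJ)/def2-SVP in the gas phase in the series. A second set of barriers comes from the optimised structures themselves, with a range of 2.7 kcal/mol between the lowest and the highest value of the barrier in electronic energy above the separated molecules at B3LYP-D3(BJ)/def2-SVP in the gas phase in the series. Two entries of that set are a 3.1 kcal/mol barrier in electronic energy above the separated molecules at B3LYP-D3(BJ)/def2-SVP in the gas phase for the pentafluorophenyl member and a 5.8 kcal/mol barrier in electronic energy above the separated molecules at B3LYP-D3(BJ)/def2-SVP in the gas phase for the 4-methoxyphenyl member.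

In every member the drawn change is identical: two new bonds at C1, and a double bond where the triple bond stood. Does the reaction energy change from member to member along with the barrier? In rising order of the reaction energy in electronic energy between the separate, relaxed molecules of the two sides at ωB97M-V/def2-TZVP//B3LYP-D3(BJ)/def2-SVP in the gas phase: the 2-methoxyphenyl member, -52.7 kcal/mol; the pentafluorophenyl member, -51.5 kcal/mol, and the 4-methoxyphenyl member, -51.2 kcal/mol, and the 3-nitrophenyl member, -51.0 kcal/mol, and the 4-chlorophenyl member, -50.8 kcal/mol, and the 4-(trifluoromethyl)phenyl member, -50.7 kcal/mol, about the same.

Attention now turns to the transition state. How far have C1-C4 and C1-C2 come at that point? Bond orders are Wiberg bond orders in the IAO basis, at B3LYP-D3(BJ)/def2-SVP. The transition state is early in all six members.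

A distance gives one measure. For the two methoxy rings and the nitro ring, the optimised structures have C1-C2 at 1.97 Å at the transition state of the 2-methoxyphenyl member, C1-C2 at 1.96 Å at the transition state of the 4-methoxyphenyl member and C1-C2 at 1.96 Å at the transition state of the 3-nitrophenyl member. The three remaining rings give C1-C2 at 1.95 Å at the transition state of the 4-(trifluoromethyl)phenyl member, C1-C2 at 1.96 Å at the transition state of the 4-chlorophenyl member and C1-C2 at 1.95 Å at the transition state of the pentafluorophenyl member.

Bond order gives another measure, and it treats each new bond on its own. C1-C4 has covered 33% of the way to its product bond order at the transition state of the 3-nitrophenyl member, and C1-C2 has covered 40% of the way to its product bond order. The ring with the methoxy group next to the point of attachment offers a second case: C1-C4 has covered 32% of the way to its product bond order at the transition state of the 2-methoxyphenyl member, and C1-C2 has covered 39% of the way to its product bond order. For the three rings with a single group opposite the point of attachment, on average the two forming bonds stand at 36% of their change in bond order at the transition state of the 4-methoxyphenyl member; on average the two forming bonds stand at 36% of their change in bond order at the transition state of the 4-chlorophenyl member; on average the two forming bonds stand at 37% of their change in bond order at the transition state of the 4-(trifluoromethyl)phenyl member. The ring that bears five fluorine atoms belongs here as well: on average the two forming bonds stand at 36% of their change in bond order at the transition state of the pentafluorophenyl member.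

How evenly do the two new bonds change? The calculation finds a synchronicity of 0.90 at the transition state of the 2-methoxyphenyl member and a synchronicity of 0.90 at the transition state of the pentafluorophenyl member for the two rings with a substituent next to the point of attachment. The methoxy and chlorine rings with their group opposite that point come out with a synchronicity of 0.91 at the transition state of the 4-methoxyphenyl member and a synchronicity of 0.91 at the transition state of the 4-chlorophenyl member. The two remaining rings complete the series with a synchronicity of 0.91 at the transition state of the 3-nitrophenyl member and a synchronicity of 0.91 at the transition state of the 4-(trifluoromethyl)phenyl member.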